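The reactant `O[CH2:1][NH:7][CH:2]=[O:8]` is a formamide whose nitrogen N7 carries one hydrogen and a hydroxymethyl group. The carbon of that group is C1, a methylene carbon bonded to a hydroxyl oxygen on one side and to N7 on the other. N7 is joined to the formyl carbon C2, and C2 bears a hydrogen and the carbonyl oxygen O8. In the product `[H]/[N:7]=[CH:2]/[O:8][CH2:1]O` the hydroxymethyl group sits on O8, and N7 keeps only its hydrogen and C2. Reading the two drawings against each other, C1-N7 breaks and C1-O8 forms. C2-N7 rises to a double bond, and C2-O8 drops to a single bond. The reacting atoms C1, N7, C2 and O8 make up a ring of four atoms at the transition state, so the methylene carbon passes from one end of a three-atom unit to the other.

What would one expect from these structures alone? The forecaster reasoned that a saturated carbon migrating across such a unit has no favourable orbital pathway, so the barrier should be very high. It reasoned further that the hydroxyl group on C1 could let this carbon take on oxocarbenium character while it detaches from nitrogen, and that the estimate should therefore be pulled down from that of a bare alkyl shift. The forecaster argued from the same cation-like carbon that the path would be dissociative, so that C1-N7 should stretch before C1-O8 has formed to any real degree. The forecaster judged the amide to be more stable than its imidate isomer, so the transition state was expected to be late and to look like the imidate. The forecaster pictured no intermediate and no hidden second event, and the path was expected to run in one stage.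

Two conventions come before the path is followed. For the energies, energies are given in electronic energy at B3LYP-D3(BJ)/def2-SVP in the gas phase, unless something else is named, and a barrier is counted from the minimum at the reactant end of the path. For the electronic quantities, the charges are IAO charges and the bond orders are of Wiberg's kind, in the IAO basis.

The place to look on the reactant side is the methylene carbon and its distances to N7 and to O8: 25% into the stretch of the path in which the bonds change, the electronic energy at B3LYP-D3(BJ)/def2-SVP in the gas phase stands at 38.7 kcal/mol above the minimum at the reactant end of the path; C1-O8 is 2.46 Å long (bond order 0.03), C1-N7 is 2.02 Å long (0.62). The question that comes with these two contacts is their sequence, and here the blind forecast that C1-N7 would change before C1-O8 along the path holds: along the path C1-N7 changes before C1-O8.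

Next comes the top of the profile. The calculation finds a 62.2 kcal/mol barrier in electronic energy above the minimum at the reactant end of the path at B3LYP-D3(BJ)/def2-SVP in the gas phase. On the same geometry the second method yields a 64.2 kcal/mol barrier in electronic energy above the minimum at the reactant end of the path at ωB97M-V/def2-TZVP//B3LYP-D3(BJ)/def2-SVP in the gas phase. Set against this height, the blind forecast of 46.0 kcal/mol for the barrier in electronic energy above the minimum at the reactant end of the path at B3LYP-D3(BJ)/def2-SVP in the gas phase came out 16.2 kcal/mol too low. Regarding the location of the saddle point, the blind forecast that the transition state would be late does not hold: judged by how far the bond changes have come, the transition state is central.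

What remains is the product end, where the same two distances from C1 are worth a look again: 99% into the stretch of the path in which the bonds change, the electronic energy at B3LYP-D3(BJ)/def2-SVP in the gas phase stands at 25.8 kcal/mol above the minimum at the reactant end of the path; C1-O8 is 1.56 Å long (bond order 0.82), C1-N7 is 2.57 Å long (0.03). The blind forecast that the path would run in one stage holds: the path runs in one stage.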